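`c1ccc([N+:8](=[CH2:7])[O-:6])cc1.FC(F)(F)[C:4]#[CH:9]`

How far along its path does the saddle point of this step lie, how does that go with the reaction energy, and does this step go with its class?

The ring of atoms in which the bonds change has five members at the saddle point, C7, N8, O6, C9 and C4, in the reaction `c1ccc([N+:8](=[CH2:7])[O-:6])cc1.FC(F)(F)[C:4]#[CH:9]>>FC(F)(F)[C:4]1=[CH:9][O:6][N:8](c2ccccc2)[CH2:7]1`. As drawn, from left to right, this step is a 1,3-dipolar cycloaddition of a nitrone to an alkyne.

The nitrone `[CH2:7]=[N+:8]([O-:6])c1ccccc1` supplies three of these atoms, in the chain C7, N8, O6. C7 is a methylene end, with two hydrogens, and it is joined by a double bond to N8. N8 carries the formal positive charge and a phenyl group. O6 carries the formal negative charge and is bonded to N8 alone. The alkyne `[CH:9]#[C:4]C(F)(F)F` supplies the other two atoms, C4 and C9, joined by the triple bond. C9 is the terminal carbon and bears one hydrogen. C4 bears the trifluoromethyl group.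

The two ends of the chain meet the two ends of the triple bond. Hence C7-C4 forms as a new bond, between the methylene end and the carbon with the trifluoromethyl group. O6-C9 forms as a new bond, between the oxygen and the carbon with the hydrogen. These are the two bonds that form, and no bond is drawn as breaking. C7-N8 drops to a single bond. C4-C9 drops to a double bond. N8-O6 is drawn as a single bond on both sides of the arrow.

The formal charges on N8 and O6 are gone in the product `FC(F)(F)[C:4]1=[CH:9][O:6][N:8](c2ccccc2)[CH2:7]1`, a neutral ring of five atoms. Walking round that ring from C4, one meets C9 with its hydrogen, then O6, then N8 with the phenyl group, then C7 with its two hydrogens, and so back to C4. The trifluoromethyl group now sits on a carbon of the ring double bond, next to the methylene carbon C7. The phenyl group stays on N8, which lies between O6 and C7. The hydrogen on C9 stands next to O6.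

Energies are electronic, at B3LYP-D3(BJ)/def2-SVP in the gas phase, counted from the complex of the two partners; how far a bond has come means the share made of its change in Wiberg bond order between the path's two ends. This step's barrier is 8.9 kcal/mol and its reaction energy -50.3 kcal/mol. The saddle point in numbers: C7-C4 2.22 Å (bond order 0.31) and O6-C9 2.12 Å (bond order 0.32). There the two forming bonds have come 28% of their way on the mean; in its class, 223 steps computed alike, the median is 31% and eight of ten lie between 28% and 33%: this step lies at the lower edge of that span, within a point of its end. These steps split at their median reaction energy, -43.3 kcal/mol: the more downhill half has its saddle points at a median of 29%, the other half at 32%: in this class the bonds have come less far at the saddle points of the more downhill steps; this step is of the more downhill half. Beside two other classes computed alike, from the most downhill on, each with its median reaction energy and the median of how far the bonds have come at its saddle points: this step's class, 223 steps: -43.3 kcal/mol, 31%; a transfer of two hydrogens from an amine borane to an imine, 36 steps: -19.1 kcal/mol, 38%; a [2+2] cycloreversion of a cyclobutanone to a ketene and an alkene, 32 steps: +22.7 kcal/mol, 52%. A next step of this step's class has 3 points to allow for around the class's median: eight of ten or more of its steps keep within that; less far the more downhill that next step is.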